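Which bonds have to be made and which broken in `CC(C)[N:3]=[N+:6]=[N-:2].COC[C:4]#[N:1]>>COC[c:4]1[n:3](C(C)C)[n:6][n:2][n:1]1`?

As drawn, from left to right, this step is a 1,3-dipolar cycloaddition of an organic azide to a cyano group.

Two bonds form, N3-C4 and N2-N1, and each joins an atom of one molecule to an atom of the other. The drawing breaks no bond outright: every pair of atoms bonded on the left is still bonded on the right.

What are the two molecules on the left? `CC(C)[N:3]=[N+:6]=[N-:2]` is isopropyl azide, a chain of three nitrogens, N3, N6 and N2, with double bonds drawn along it, a formal positive charge on N6 and a formal negative charge on N2. `COC[C:4]#[N:1]` is methoxyacetonitrile, whose cyano group holds the triple bond C4-N1.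

What stands on the right? `COC[c:4]1[n:1][n:2][n:6][n:3]1C(C)C` is a single molecule, a tetrazole: a five-membered ring of one carbon and four nitrogens, with no formal charge on any atom. N3-N6, N6-N2 and C4-N1 are ring bonds there.

What sits at the reacting atoms? N3 bears the isopropyl group and C4 the methoxymethyl group, so these two groups stand on adjacent ring atoms, joined by the new bond N3-C4. N2 and N1 bear no group.

Each reaction energy is the difference between the separate, relaxed molecules of the two sides: what the product side has, less what the reactant side has; the class is one in which two molecules become one; the level is B3LYP-D3(BJ)/def2-SVP in the gas phase, for geometries and harmonic frequencies too; for the free energies every species is an ideal gas at 1 atm and 298.15 K; the entropy term is minus the temperature times the change of entropy, product side less reactant side, a plus sign for entropy lost. A correction of +17.7 kcal/mol leads from this step's reaction energy of -36.2 kcal/mol in electronic energy to -18.5 kcal/mol in free energy. One molecule is left where two moved and turned freely, their lost motion now vibration: the entropy term alone comes to +14.5 kcal/mol; the rest of the correction, +3.2 kcal/mol, is zero-point energy and thermal enthalpy. Class aside, over 30,148 computed steps in which two molecules become one, none larger than 28 non-hydrogen atoms, the middle one of the corrections is +18.1 kcal/mol; four in five stay between +16.0 kcal/mol and +19.8 kcal/mol; without a class to go by, the rule by the count of molecules gives the estimate: the electronic reaction energy plus 18.1 kcal/mol, with a margin of 2.1 kcal/mol. The margin is too narrow for some kinds of joining, though, whose correction is only about 15 kcal/mol. Taken by itself, this class has 31 counted steps with a median correction of +17.5 kcal/mol, and +16.9 kcal/mol to +18.2 kcal/mol holds four in five; this step's own correction lies inside that range. The class's rule gives a further step's reaction energy in free energy as its electronic reaction energy plus 17.5 kcal/mol, and its margin is 0.7 kcal/mol (how far that range reaches from its median: at least four in five of the counted steps stay within that margin); the margins told here describe the correction's spread, not the reaction energy's accuracy. For this step the count of molecules alone leads to -18.1 kcal/mol, the calculation to -18.5 kcal/mol: a gap of 0.4 kcal/mol, inside the count's margin of 2.1 kcal/mol. With the class known, -36.2 kcal/mol plus 17.5 kcal/mol comes to -18.7 kcal/mol, which leaves 0.2 kcal/mol to the computed -18.5 kcal/mol, inside the class's margin of 0.7 kcal/mol; the nearer estimate is the class's.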